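Start with the drawing. The furan `C=C/C=C/[c:5]1o[cH:4][cH:3][cH:8]1` carries a butadienyl chain on C5, the ring carbon next to the ring oxygen. The other carbon beside that oxygen, C4, carries only a hydrogen. The aldehyde `c1coc([CH:1]=[O:6])n1` has its carbon C1 attached to an oxazole ring, at the ring carbon between oxygen and nitrogen, and O6 is the carbonyl oxygen on C1. Put the two side by side and the step reads `C=C/C=C/[c:5]1o[cH:4][cH:3][cH:8]1.c1coc([CH:1]=[O:6])n1>>C=C/C=C/[C@@:5]12O[C@@H:4]([CH:3]=[CH:8]1)[O:6][C@@H:1]2c1ncco1`.

The step drawn here, read from left to right, is a hetero-Diels-Alder reaction of a diene with a heterodienophile.

C5-C1 and C4-O6 are the two new bonds. C1-O6 drops to a single bond. C5-C8 drops to a single bond, C3-C4 drops to a single bond, and C8-C3 rises to a double bond. The transition state is exo, with the reacting atoms in a ring of six.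

The forecaster reasoned that the furan ring would have to give up its stabilization and that C5 would lose conjugation with the chain. It thought the carbonyl pi bond would be expensive to break. The forecaster concluded that the barrier would have to pay for all of this. The forecaster argued that the hetero product would lack the bond-energy gain of an all-carbon product, and it expected the reaction to end uphill.

Now to the energies: what follows is electronic energy at ωB97M-V/def2-TZVP on geometries from B3LYP-D3(BJ)/def2-SVP in the gas phase, with each barrier counted from the separated molecules, wherever nothing else is named. The climb comes out as a barrier of 24.2 kcal/mol in electronic energy above the separated molecules at ωB97M-V/def2-TZVP//B3LYP-D3(BJ)/def2-SVP in the gas phase. The blind forecast of 31.0 kcal/mol for the barrier in electronic energy above the separated molecules at ωB97M-V/def2-TZVP//B3LYP-D3(BJ)/def2-SVP in the gas phase was 6.8 kcal/mol too high.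

That bare figure is the first of several for the same saddle point. Zero-point energy is the vibrational energy that a molecule keeps even at absolute zero. Next comes a barrier of 25.2 kcal/mol in electronic energy with zero-point energy above the separated molecules at ωB97M-V/def2-TZVP//B3LYP-D3(BJ)/def2-SVP in the gas phase. Enthalpy brings a barrier of 24.6 kcal/mol in enthalpy above the separated molecules at ωB97M-V/def2-TZVP//B3LYP-D3(BJ)/def2-SVP in the gas phase. The first free-energy figure is a barrier of 38.8 kcal/mol in free energy (harmonic, 1 atm) above the separated molecules at ωB97M-V/def2-TZVP//B3LYP-D3(BJ)/def2-SVP in the gas phase. The low modes get their own treatment in a barrier of 39.6 kcal/mol in free energy (low modes after Grimme, 1 atm) above the separated molecules at ωB97M-V/def2-TZVP//B3LYP-D3(BJ)/def2-SVP in the gas phase. The change of standard state appears in a barrier of 36.9 kcal/mol in free energy (harmonic, 1 M) above the separated molecules at ωB97M-V/def2-TZVP//B3LYP-D3(BJ)/def2-SVP in the gas phase. Both changes at once give a barrier of 37.7 kcal/mol in free energy (low modes after Grimme, 1 M) above the separated molecules at ωB97M-V/def2-TZVP//B3LYP-D3(BJ)/def2-SVP in the gas phase.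

The reactant end of the path holds a minimum of its own, the complex of the two partners. From that start the calculation gives a barrier of 31.1 kcal/mol in electronic energy above the complex of the two partners at ωB97M-V/def2-TZVP//B3LYP-D3(BJ)/def2-SVP in the gas phase. The same start yields a barrier of 34.0 kcal/mol in free energy (harmonic, 1 atm) above the complex of the two partners at ωB97M-V/def2-TZVP//B3LYP-D3(BJ)/def2-SVP in the gas phase.

Now the gap between the two zeros at the geometry level. Counted from the complex of the two partners the barrier in electronic energy at B3LYP-D3(BJ)/def2-SVP in the gas phase is 8.7 kcal/mol higher than counted from the separated molecules. The depth of the complex is no sharp number here: in a double-zeta basis close partners borrow each other's basis functions, and that lowers both the complex and the transition state by a few kcal/mol against the separated molecules.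

Where does the step lead? The path ends show an 11.0 kcal/mol reaction energy in electronic energy between the minima at the two ends of the path at ωB97M-V/def2-TZVP//B3LYP-D3(BJ)/def2-SVP in the gas phase. The geometry method has a 21.3 kcal/mol reaction energy in electronic energy between the minima at the two ends of the path at B3LYP-D3(BJ)/def2-SVP in the gas phase. The two sides show a 4.1 kcal/mol reaction energy in electronic energy between the separate, relaxed molecules of the two sides at ωB97M-V/def2-TZVP//B3LYP-D3(BJ)/def2-SVP in the gas phase. The blind forecast of 5.0 kcal/mol for the reaction energy in electronic energy between the separate, relaxed molecules of the two sides at ωB97M-V/def2-TZVP//B3LYP-D3(BJ)/def2-SVP in the gas phase was 0.9 kcal/mol too high, which counts as a hit.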